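In `Br[C:8](=[CH2:4])[CH:6]=[O:5].CCO[CH:9]=[CH2:1]>>CCO[C@@H:9]1[O:5][CH:6]=[C:8](Br)[CH2:4][CH2:1]1`, the bonds that have to be made are C4-C1 and O5-C9, and none has to be broken outright: the remaining changes are changes of bond order. The step drawn here, read from left to right, is a hetero-Diels-Alder reaction of a heterodiene with an alkene. The heterodiene is `[CH2:4]=[C:8](Br)[CH:6]=[O:5]`, a chain of four atoms running C4, C8, C6, O5. C4 is a methylene end, double-bonded to C8. C8 carries the bromine and is joined by a single bond to C6. C6 is an aldehyde carbon with one hydrogen, double-bonded to O5. The alkene is `[CH2:1]=[CH:9]OCC`, ethyl vinyl ether. Its C1 is a methylene end, double-bonded to C9, and C9 carries one hydrogen and the ethoxy group through that group's oxygen. The two ends of the heterodiene meet the two alkene carbons: C4 bonds to the methylene end C1, and O5 bonds to C9, the carbon with the ethoxy group. C4-C8 drops to a single bond, C6-O5 drops to a single bond, and C1-C9 drops to a single bond, while C8-C6 rises to a double bond. The transition state of this step is exo, and at that saddle point the reacting atoms form a ring of six atoms. The product `CCO[C@H:9]1[CH2:1][CH2:4][C:8](Br)=[CH:6][O:5]1` contains a new six-membered ring with O5 as its one oxygen. In that ring C9 now bears two oxygens, O5 and the ethoxy oxygen, and is a stereocentre as drawn, while the bromine remains on C8, now a carbon of the double bond to C6. Barriers from the separated molecules, in electronic energy, in the gas phase, on geometries optimised at B3LYP-D3(BJ)/def2-SVP. This step's barrier is 15.6 kcal/mol at M06-2X/def2-TZVP and 16.1 kcal/mol at ωB97M-V/def2-TZVP: it moves by +0.5 kcal/mol. The class's own record, 153 steps computed alike: a median move of +0.4 kcal/mol, eight of ten from 0.0 kcal/mol to +0.8 kcal/mol: this step lies inside that span. Between M06-2X/def2-TZVP and ωB97M-V/def2-TZVP the class's median move is small, +0.4 kcal/mol: on a next step of this class computed alike it is the allowance that counts: 0.4 kcal/mol around the barrier at M06-2X/def2-TZVP with the median added, as in eight of ten or more of these steps. For this step too the sum came within the allowance: 16.0 kcal/mol, 0.1 kcal/mol from its barrier at ωB97M-V/def2-TZVP; with nothing added the two barriers lie 0.5 kcal/mol apart; this step is one of the 153 steps counted.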